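`N=[C:5]=[CH2:7].NO[CH2:4][NH2:9]`

On one side stands a ketenimine: C5 carries the imine nitrogen and is doubly bonded to the methylene carbon C7. On the other side, C4 carries two hydrogens, the amino nitrogen N9 and the oxygen of an aminooxy group. The reaction as drawn is `N=[C:5]=[CH2:7].NO[CH2:4][NH2:9]>>[H]/N=[CH:5]/[CH3:7].[H]/[N:9]=[CH:4]/ON`. A class here gathers steps in which the same bonds change; in this step two carbon-hydrogen bonds form, a carbon-hydrogen bond breaks, a hydrogen-nitrogen bond breaks, a carbon-nitrogen single bond becomes a double bond and a carbon-carbon double bond becomes a single bond; its fellow members are steps that start from two molecules, from a public data set, recomputed here. In the steps of one class the same bonds change and the same ones share an atom; the members have at most 10 non-hydrogen atoms.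

Which atoms give up hydrogen, and which take it up? Both hydrogens come from neighbouring atoms of the aminooxy molecule and both land on the ketenimine. The C4-H4 bond breaks and the C5-H4 bond forms. The N9-H9 bond breaks and the C7-H9 bond forms.

What becomes of the bonds between the heavy atoms? C4-N9 rises to a double bond, and C7-C5 drops to a single bond.

How do the reacting atoms stand at the saddle point? They form a ring of six atoms, and both hydrogens cross between the molecules in the same step.

What is new in the products? The ketenimine leaves as the imine `[H]/N=[CH:5]/[CH3:7]`, with the former H4 on C5 and a methyl group at C7 that holds H9. Its partner leaves as `[H]/[N:9]=[CH:4]/ON`, with one hydrogen on C4 and one on N9.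

Both barriers are electronic energies in the gas phase, counted from the separated molecules, on geometries from B3LYP-D3(BJ)/def2-SVP. At B3LYP/def2-SVP this step's barrier is 45.9 kcal/mol, at B3LYP-D3(BJ)/def2-SVP 39.6 kcal/mol: a move by -6.3 kcal/mol. Over 62 steps of the class, computed alike, that change has a median of -5.6 kcal/mol; its middle eight tenths run from -6.9 kcal/mol to -4.6 kcal/mol: this step lies inside that span. What carries over to a next step computed alike is the barrier at B3LYP/def2-SVP plus the class's median, with an allowance of 1.3 kcal/mol, as an estimate of the barrier at B3LYP-D3(BJ)/def2-SVP: the sum lay that near in eight of ten or more of the steps counted. Left as it stands, this step's 45.9 kcal/mol at B3LYP/def2-SVP lies 6.3 kcal/mol from its barrier at B3LYP-D3(BJ)/def2-SVP; adding the median gives 40.3 kcal/mol and leaves 0.7 kcal/mol: within the allowance. This step is itself among the 62 steps counted.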